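Which bonds have to be made and broken in `C[Si](C)(C)c1cc[c:5]([O:8]/[CH:1]=[N:9]/C)nc1>>C[Si](C)(C)c1cc[c:5]([N:9](C)[CH:1]=[O:8])nc1`? C5-N9 has to form and C5-O8 has to break, both at one ring carbon. C5 is the pyridine carbon next to the ring nitrogen. On the left it carries O8; on the right N9, with its methyl group, stands in that place. Is that the whole change? A careful look at the chain between them says it is not. C1 keeps its hydrogen and stays bonded to both O8 and N9, yet O8-C1 rises to a double bond and C1-N9 drops to a single bond. So the chain of O8, C1 and N9 remains in one piece, and what changes is which end of it holds the ring. The trimethylsilyl group appears unchanged on both sides of the drawing.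

The step drawn here, read from left to right, is a Chapman rearrangement.

What has to be known before any barrier for this step can be trusted as a statement? First, where the structures come from. The saddle point and the minima on both sides were optimised at B3LYP-D3(BJ)/def2-SVP, and each other level named below is a single point on those geometries. Two questions then stand open. How high is the barrier at the level of the geometries, and how far does the number differ from one level to another? Here the level is B3LYP-D3(BJ)/def2-SVP in the gas phase, energies are told in electronic energy and a barrier is measured from the reactant at its lowest located minimum, save where something else is named.

For the passage of C5 from O8 to N9, the calculation finds a 39.6 kcal/mol barrier in electronic energy above the reactant at its lowest located minimum at B3LYP-D3(BJ)/def2-SVP in the gas phase. What about the two ends of the path? Between them the calculation places a -24.3 kcal/mol reaction energy in electronic energy between the reactant and the product, each at its lowest located minimum at B3LYP-D3(BJ)/def2-SVP in the gas phase.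

A sceptic now takes the levels apart, one term at a time. What is left once the dispersion term is removed? That leaves B3LYP/def2-SVP. Here the step has a 40.1 kcal/mol barrier in electronic energy above the reactant at its lowest located minimum at B3LYP/def2-SVP//B3LYP-D3(BJ)/def2-SVP in the gas phase. Beside it stands a -22.7 kcal/mol reaction energy in electronic energy between the reactant and the product, each at its lowest located minimum at B3LYP/def2-SVP//B3LYP-D3(BJ)/def2-SVP in the gas phase. How much of a difference is that for the barrier? At B3LYP-D3(BJ)/def2-SVP, in electronic energy, the D3(BJ) dispersion term moves the barrier, counted from the reactant at its lowest located minimum, by 0.5 kcal/mol: the two values count as about the same.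

Does the basis set matter for this saddle point? The next level to test is B3LYP-D3(BJ)/def2-TZVP. The step there comes out with a 38.8 kcal/mol barrier in electronic energy above the reactant at its lowest located minimum at B3LYP-D3(BJ)/def2-TZVP//B3LYP-D3(BJ)/def2-SVP in the gas phase. Its companion is a -22.8 kcal/mol reaction energy in electronic energy between the reactant and the product, each at its lowest located minimum at B3LYP-D3(BJ)/def2-TZVP//B3LYP-D3(BJ)/def2-SVP in the gas phase. How large is the shift against the level of the geometries? In electronic energy in the gas phase, the change from B3LYP-D3(BJ)/def2-SVP to B3LYP-D3(BJ)/def2-TZVP//B3LYP-D3(BJ)/def2-SVP moves the barrier, counted from the reactant at its lowest located minimum, by 0.8 kcal/mol: the two values count as about the same.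

One test remains, another functional on that basis set: M06-2X/def2-TZVP. This calculation brings a 42.3 kcal/mol barrier in electronic energy above the reactant at its lowest located minimum at M06-2X/def2-TZVP//B3LYP-D3(BJ)/def2-SVP in the gas phase. For the two ends it brings a -22.0 kcal/mol reaction energy in electronic energy between the reactant and the product, each at its lowest located minimum at M06-2X/def2-TZVP//B3LYP-D3(BJ)/def2-SVP in the gas phase. What does the same comparison say this time? In electronic energy in the gas phase, the change from B3LYP-D3(BJ)/def2-SVP to M06-2X/def2-TZVP//B3LYP-D3(BJ)/def2-SVP raises the barrier, counted from the reactant at its lowest located minimum, by 2.7 kcal/mol.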